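In `O=[C:2]=[CH:1]Br.CC(C)[C:9](C)=[C:4]=O>>CC(C)[C@:9]1(C)[C:2](=O)[C@@H:1](Br)[C:4]1=O`, which bonds have to be made and which broken?

The step drawn here, read from left to right, is a [2+2] cycloaddition of two ketenes to a cyclobutane-1,3-dione.

Two bonds are new on the product side: C1-C4 forms, and C2-C9 forms. Neither pair of atoms is joined on the left of the arrow. Each ketene gives up one bond of its carbon-carbon double bond: C1-C2 drops to a single bond, and C9-C4 drops to a single bond.

Now the molecules themselves. On the left stand two separate ketenes. One is bromoketene, with C2 as its carbonyl carbon and C1 as its terminal carbon, and C1 carries a bromine atom and a hydrogen atom. In the other ketene, C4 is the carbonyl carbon and C9 the terminal carbon, and C9 carries a methyl group and an isopropyl group. Each new bond joins the terminal carbon of one ketene to the carbonyl carbon of the other.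

On the right stands one molecule with a four-membered ring of carbon atoms. In that ring the carbonyl carbons C2 and C4 lie opposite each other, and so do C1 and C9. The product is drawn with a defined configuration at C1 and at C9, and this fixes only the cis/trans geometry across the ring, since the two ring arms on each of these carbons are alike.

Geometries, harmonic frequencies and energies are all computed at B3LYP-D3(BJ)/def2-SVP in the gas phase; in this class two molecules become one; each reaction energy is the difference between the separate, relaxed molecules of the two sides: what the product side has, less what the reactant side has; each species counts as an ideal gas at 1 atm, 298.15 K. This step has an electronic reaction energy of -34.3 kcal/mol; in free energy it stands at -17.5 kcal/mol: a correction of +16.8 kcal/mol. Two molecules end as one, so free motion has turned into vibration: the entropy term alone comes to +14.3 kcal/mol; the remaining +2.5 kcal/mol of the correction comes from zero-point energy and thermal enthalpy. Across all classes, over 22,021 computed steps in which two molecules become one (none larger than 28 non-hydrogen atoms), the corrections centre on a median of +18.1 kcal/mol, with four in five between +16.1 kcal/mol and +19.7 kcal/mol; for a step whose class is not counted, that gives: electronic reaction energy plus 18.1 kcal/mol, margin 2.0 kcal/mol. That margin comes from the classes counted, most of them cycloadditions, and does not hold for every class: many steps that join two molecules add only about 15 kcal/mol. Within the class, over 52 counted steps, the correction has its median at +16.6 kcal/mol; +15.8 kcal/mol to +17.3 kcal/mol holds four of five; this step's own correction lies inside that range. On a further step of the class the estimate of the reaction energy in free energy is its electronic reaction energy plus 16.6 kcal/mol, give or take 0.8 kcal/mol, as far as that range reaches from the median; the margins told here describe the correction's spread, not the reaction energy's accuracy. On this step, by the count of molecules alone, -34.3 kcal/mol plus 18.1 kcal/mol gives -16.2 kcal/mol, 1.3 kcal/mol from the computed -17.5 kcal/mol: inside the count's margin of 2.0 kcal/mol. The class's rule yields -34.3 kcal/mol plus 16.6 kcal/mol, that is -17.7 kcal/mol, and leaves 0.2 kcal/mol to the computed -17.5 kcal/mol: inside the class's margin of 0.8 kcal/mol; here the class's rule comes nearer.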